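What happens to the bonds in this step, and how high is its barrier?

Let us begin with the drawing and the groups at its reacting atoms: `[N-:5]=[N+:8]=[O:6].C[C:3](C)=[CH:7]C=O>>C[C:3]1(C)[O:6][N:8]=[N:5][C@H:7]1C=O`. The step drawn here, read from left to right, is a 1,3-dipolar cycloaddition of nitrous oxide to an alkene.

The alkene, `C[C:3](C)=[CH:7]C=O`, carries two methyl groups on C3. Its other alkene carbon, C7, carries one hydrogen and an aldehyde group, and the carbon of that group is joined directly to C7. The carbon-carbon double bond and the carbonyl double bond therefore stand one single bond apart. The aldehyde group itself keeps all its bonds as drawn.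

Nitrous oxide, `[N-:5]=[N+:8]=[O:6]`, is a chain of three atoms with N8 in the middle, N5 at one end and O6 at the other. It is drawn with two double bonds, a formal negative charge on N5 and a formal positive charge on N8.

Two bonds form in this step. O6-C3 is a new bond, joining the oxygen end of the chain to the carbon with the two methyl groups. N5-C7 is a new bond, joining the nitrogen end of the chain to the carbon with the aldehyde group. O6-N8 drops to a single bond, and C3-C7 drops to a single bond. The double bond between N5 and N8 is drawn on both sides of the arrow.

The product, `C[C:3]1(C)[O:6][N:8]=[N:5][C@H:7]1C=O`, is a five-membered ring of one oxygen, two nitrogens and two carbons, and it carries no formal charges. C3 is now a saturated ring carbon, and C7 is a stereocentre.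

Barriers from the separated molecules, in electronic energy, in the gas phase, on geometries optimised at B3LYP-D3(BJ)/def2-SVP. The barrier of this step: 24.4 kcal/mol at B3LYP-D3(BJ)/def2-SVP; 27.6 kcal/mol at B3LYP-D3(BJ)/def2-TZVP; the move, +3.2 kcal/mol. Over 75 steps of the class, computed alike, that change has a median of +3.5 kcal/mol; its middle eight tenths run from +3.0 kcal/mol to +4.0 kcal/mol: this step lies inside that span. What to allow for on a next step of this class computed alike: 0.5 kcal/mol around the barrier at B3LYP-D3(BJ)/def2-SVP with the class's median added, as in eight of ten or more of these steps. For this step too the sum came within the allowance: 27.9 kcal/mol, 0.3 kcal/mol from its barrier at B3LYP-D3(BJ)/def2-TZVP.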